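`C[C:3]([CH:9]=[CH2:5])=[CH2:2].O=C1C=C(Cl)C(=O)[CH:6]=[CH:7]1`

Groups first, as drawn. The quinone `O=C1[CH:7]=[CH:6]C(=O)C(Cl)=C1` reacts at C6 and C7, and each of these two ring carbons is bonded to a carbonyl carbon. The chlorine stays off the reacting atoms: it sits on the other ring double bond, on the carbon attached to the carbonyl that holds C6. The diene ends C2 and C5 are bare methylene carbons. C3 carries the group that varies: the diene is `[CH2:5]=[CH:9][C:3](=[CH2:2])C` in the methyl member and `[CH2:5]=[CH:9][C:3](=[CH2:2])F` in the fluoro member. The change sits next to C2, on an atom that forms no new bond to the quinone. C5-C6 and C2-C7 form in the same step; C6-C7, C3-C2 and C5-C9 drop to single bonds, and C9-C3 rises to a double bond. The reacting atoms form a ring of six atoms at an exo transition state in both members.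

The forecaster reasoned that the barrier should hang mainly on how well C2 and C5 can donate into the quinone. It reasoned that a methyl group on C3 would feed the diene with electron density and make C2 the stronger nucleophilic end. It expected fluorine to act both ways, with weak lone-pair donation and a strong inductive pull on all four diene carbons. The forecaster concluded that the fluoro diene would be the poorer donor, that the methyl member would have the lower barrier and that the gap between them would be clear.

Unless something else is named, an energy here is an electronic energy at ωB97M-V/def2-TZVP on geometries from B3LYP-D3(BJ)/def2-SVP in the gas phase, and a barrier is counted from the separated molecules. The blind forecast that the methyl member would have the lower barrier holds: the barrier in electronic energy above the separated molecules at ωB97M-V/def2-TZVP//B3LYP-D3(BJ)/def2-SVP in the gas phase for the methyl member, 15.8 kcal/mol, is lower than that for the fluoro member, 17.1 kcal/mol. As for the size of the gap, the blind forecast of 2.0 kcal/mol for the gap by which the methyl member would lie below the other, both barriers taken in electronic energy above the separated molecules at ωB97M-V/def2-TZVP//B3LYP-D3(BJ)/def2-SVP in the gas phase, came out 0.7 kcal/mol too large, which counts as a hit. In the calculation, the barrier in electronic energy above the separated molecules at ωB97M-V/def2-TZVP//B3LYP-D3(BJ)/def2-SVP in the gas phase of the methyl member lies 1.3 kcal/mol below that of the fluoro member.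

Now the two transition states. The bond orders are of Wiberg's kind, in the IAO basis and the charges are IAO charges, at B3LYP-D3(BJ)/def2-SVP. On position along the path, the transition state is early in both members. The group stands on C3, next to C2. The next bond to ask about is C2-C7, with C5-C6 at the other end of the diene. Within the methyl member, at the transition state of the methyl member, C2-C7 and C5-C6 are about equally far along. Across the pair, the two members are about the same in the mean share of their change in bond order that the two forming bonds have made, the charge on C5, the charge on C6, the charge on C7 and the synchronicity, all at the transition state. For where the step ends, the reaction energy in electronic energy between the separate, relaxed molecules of the two sides at ωB97M-V/def2-TZVP//B3LYP-D3(BJ)/def2-SVP in the gas phase for the fluoro member, -45.0 kcal/mol, and that for the methyl member, -46.0 kcal/mol, are about the same. A second look at the barriers: the barrier in electronic energy above the separated molecules at B3LYP-D3(BJ)/def2-SVP in the gas phase for the fluoro member, 10.7 kcal/mol, is higher than that for the methyl member, 9.1 kcal/mol.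

Back to the methylene end beside the group: the charge on C2 at the transition state of the methyl member, -0.24 e, is more positive than that at the transition state of the fluoro member, -0.29 e. Does the charge on C2 go along with the barrier in this pair?

In this pair the lower barrier in electronic energy above the separated molecules at ωB97M-V/def2-TZVP//B3LYP-D3(BJ)/def2-SVP in the gas phase goes with the less negative charge on C2 at the transition state.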